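Which bonds have to be made and broken in `C[C:2](C#N)=[N+:9]=[N-:1].Cl[C:8]#[CH:6]>>C[C@:2]1(C#N)[N:9]=[N:1][CH:6]=[C:8]1Cl`? The step drawn here, read from left to right, is a 1,3-dipolar cycloaddition of a diazo compound to an alkyne.

How many bonds are new, and does any bond break outright? Two new single bonds form, C2-C8 and N1-C6, and no bond is lost entirely. Three existing bonds need a closer look. C2-N9 drops to a single bond. C8-C6 is a triple bond in the alkyne and a double bond in the product. N9-N1 is drawn as a double bond on both sides of the arrow.

What are the two molecules? The first, `C[C:2](C#N)=[N+:9]=[N-:1]`, is a diazo compound. Its carbon C2 bears a methyl group and a cyano group and is double-bonded to N9. N9 carries a formal positive charge, and the terminal nitrogen N1 carries a formal negative charge. The second, `[CH:6]#[C:8]Cl`, is chloroacetylene, a two-carbon alkyne with chlorine on C8 and hydrogen on C6.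

Which end of the diazo compound meets which end of the alkyne? As drawn, the carbon end C2 bonds to C8, the carbon with the chlorine. The nitrogen end N1 bonds to C6, the carbon with the hydrogen.

What is new in the product, `C[C@:2]1(C#N)[N:9]=[N:1][CH:6]=[C:8]1Cl`? It has a ring of five atoms, and the formal charges are gone. C2 now bears four different groups: methyl, cyano, N9 and C8. It is a stereocentre, drawn here as one enantiomer.

The geometries come from B3LYP-D3(BJ)/def2-SVP; the barriers, electronic energies in the gas phase, count from the separated molecules. This step's barrier reads 20.1 kcal/mol at B3LYP/def2-SVP and 13.0 kcal/mol at B3LYP-D3(BJ)/def2-SVP, a move by -7.1 kcal/mol. For that change the class's median is -7.9 kcal/mol over 226 steps computed alike; eight of ten lie between -9.7 kcal/mol and -6.2 kcal/mol; this step lies inside that span. The barrier at B3LYP/def2-SVP with the class's median added came within 1.8 kcal/mol of the barrier at B3LYP-D3(BJ)/def2-SVP in eight of ten or more of these steps: allow for as much on a next step of the class. For this step too the sum came within the allowance: 12.2 kcal/mol, 0.8 kcal/mol from its barrier at B3LYP-D3(BJ)/def2-SVP.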